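`COC(=O)[C:5]1=[CH:4][C@H:9]2CC(C)(C)[C@@H:8]1[O:2][C:1]2=O`

The reactant is a bicyclic lactone. The methyl ester sits on C5, one carbon of the ring alkene, and C4 is the other alkene carbon. C5 is bonded to C8, which bears the ring oxygen O2 and stands next to the carbon with two methyl groups. C4 is bonded to C9, which bears the carbonyl carbon C1, so that O2 and C1 form a bridge from C8 to C9 across a six-membered carbocycle. The step as drawn is `COC(=O)[C:5]1=[CH:4][C@H:9]2CC(C)(C)[C@@H:8]1[O:2][C:1]2=O>>COC(=O)[C:5]1=[CH:8]C(C)(C)C[CH:9]=[CH:4]1.O=[C:1]=[O:2]`. Two bonds break, C9-C1 and C8-O2. C9-C4 and C5-C8 each rise to a double bond, C4-C5 drops to a single bond, and O2-C1 rises to a double bond in the departing molecule. As drawn, from left to right, this step is a retro-Diels-Alder loss of carbon dioxide from the bicyclic adduct of a 2-pyrone and an alkene.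

How high is the barrier of this step, and does one number describe it? What happens to that number when the kind of energy changes, and what happens when the level of theory changes? As the convention for what follows, energies are given in electronic energy at ωB97M-V/def2-TZVP//B3LYP-D3(BJ)/def2-SVP in the gas phase, unless something else is named, and a barrier is counted from the reactant at its lowest located minimum. The saddle point of this step has a barrier of 39.1 kcal/mol in electronic energy above the reactant at its lowest located minimum at ωB97M-V/def2-TZVP//B3LYP-D3(BJ)/def2-SVP in the gas phase. With the zero-point term included, the step has a barrier of 36.5 kcal/mol in electronic energy with zero-point energy above the reactant at its lowest located minimum at ωB97M-V/def2-TZVP//B3LYP-D3(BJ)/def2-SVP in the gas phase. The thermal correction then brings a barrier of 36.8 kcal/mol in enthalpy above the reactant at its lowest located minimum at ωB97M-V/def2-TZVP//B3LYP-D3(BJ)/def2-SVP in the gas phase.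

The free energy of activation is the difference in Gibbs energy between the saddle point and the reactant minimum at a stated temperature and standard state. The calculation places the step at a barrier of 36.1 kcal/mol in free energy (harmonic, 1 atm) above the reactant at its lowest located minimum at ωB97M-V/def2-TZVP//B3LYP-D3(BJ)/def2-SVP in the gas phase. A second treatment of the low modes brings a barrier of 36.1 kcal/mol in free energy (low modes after Grimme, 1 atm) above the reactant at its lowest located minimum at ωB97M-V/def2-TZVP//B3LYP-D3(BJ)/def2-SVP in the gas phase. The other standard state gives a barrier of 36.1 kcal/mol in free energy (harmonic, 1 M) above the reactant at its lowest located minimum at ωB97M-V/def2-TZVP//B3LYP-D3(BJ)/def2-SVP in the gas phase. Both changes at once give a barrier of 36.1 kcal/mol in free energy (low modes after Grimme, 1 M) above the reactant at its lowest located minimum at ωB97M-V/def2-TZVP//B3LYP-D3(BJ)/def2-SVP in the gas phase.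

What does the level of theory do when the geometries stay fixed? On the geometries optimised at B3LYP-D3(BJ)/def2-SVP, the saddle point's and those of the minima on both sides, the barrier in electronic energy above the reactant at its lowest located minimum in the gas phase comes to 32.8 kcal/mol at B3LYP-D3(BJ)/def2-SVP, 39.6 kcal/mol at M06-2X/def2-TZVP, 36.9 kcal/mol at ωB97X-D/6-311+G(d,p) and 39.1 kcal/mol at ωB97M-V/def2-TZVP. Two of these levels can now be placed beside the one that produced the geometries. Set against B3LYP-D3(BJ)/def2-SVP, M06-2X/def2-TZVP//B3LYP-D3(BJ)/def2-SVP raises the barrier, counted from the reactant at its lowest located minimum, by 6.8 kcal/mol, both in electronic energy in the gas phase. Set against B3LYP-D3(BJ)/def2-SVP, ωB97X-D/6-311+G(d,p)//B3LYP-D3(BJ)/def2-SVP raises the barrier, counted from the reactant at its lowest located minimum, by 4.1 kcal/mol, both in electronic energy in the gas phase.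

Where does the step lead? The six-membered ring survives in `COC(=O)C1=CC(C)(C)CC=C1`, and `O=C=O` is the second product. The path has a reaction energy in electronic energy between the minima at the two ends of the path at B3LYP-D3(BJ)/def2-SVP in the gas phase that comes to -7.2 kcal/mol. The step shows a reaction energy in electronic energy between the minima at the two ends of the path at ωB97M-V/def2-TZVP//B3LYP-D3(BJ)/def2-SVP in the gas phase that comes to -4.7 kcal/mol.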